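Which bonds are made and broken in the step `[H]/[N:7]=[C:5](\C)CC.C[C:2](C)([NH2:4])[CH3:9]>>C[C:2](C)=[NH:4].CC[C:5](C)([NH2:7])[CH3:9]`, and what barrier does it carry? The bonds to be made are C9-C5 and H4-N7, and the bonds to be broken are C2-C9 and N4-H4. Steps of two public data sets, computed anew, with the same pattern of forming, breaking and order-changing bonds between the same elements make up its class.

One reactant is an imine. Its carbon, C5, carries a methyl group and an ethyl group and is double-bonded to N7, and N7 carries one hydrogen. The other reactant is a primary amine. Its carbon, C2, carries three methyl groups, one of them the methyl group whose carbon is C9, and it is singly bonded to N4. N4 carries two hydrogens, one of them H4. Both molecules are neutral and open-chain, with no formal charge on any atom.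

The step exchanges one carbon-carbon bond for another and one nitrogen-hydrogen bond for another. The methyl group at C9 leaves C2, and C9-C5 forms at the imine carbon. H4 leaves N4, and H4-N7 forms at the imine nitrogen. C2-N4 rises to a double bond, and C5-N7 drops to a single bond. The ethyl group on C5, the methyl group on C5 and the two remaining methyl groups on C2 keep their bonds unchanged, and each nitrogen keeps one hydrogen throughout. At the saddle point the reacting atoms form a ring of six atoms, running C2, C9, C5, N7, H4, N4 and back to C2. The products are a new imine, with two methyl groups on C2, and a new primary amine, whose C5 now bears four carbon and nitrogen neighbours and no double bond.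

Geometries from B3LYP-D3(BJ)/def2-SVP; on them electronic energies in the gas phase, barriers from the separated molecules. +1.0 kcal/mol: by so much this step's barrier moves from M06-2X/def2-TZVP, 79.2 kcal/mol, to ωB97M-V/def2-TZVP, 80.2 kcal/mol. Over 88 steps of the class, computed alike, that change has a median of +1.9 kcal/mol; its middle eight tenths run from +0.4 kcal/mol to +2.6 kcal/mol: this step lies inside that span. For a next step of this class computed alike: add the class's median to the barrier at M06-2X/def2-TZVP and allow for 1.5 kcal/mol: in eight of ten or more of these steps the sum lay that near the barrier at ωB97M-V/def2-TZVP. This step's own sum, 81.1 kcal/mol, misses its barrier at ωB97M-V/def2-TZVP by 0.9 kcal/mol: within the allowance; without the median added the miss is 1.0 kcal/mol; this step is one of the 88 steps counted.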